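The reactant side is a five-membered ring holding two oxygen atoms, a methylene group between them, a second methylene group and a ring carbon that carries an exocyclic N-methyl imine; the product side is an open-chain formate ester with an aldimine end. The labelled reaction is `C/N=[C:4]1/CO[CH2:5][O:6]1>>C/N=[CH:4]/CO[CH:5]=[O:6]`. As drawn, C4-H5 forms, while C5-H5 and C4-O6 break.

Reactant end of the path, transition state, product end: in that order, the named atoms' IAO charges, at B3LYP-D3(BJ)/def2-SVP, in e: H5 0.11, 0.00, 0.09; C5 0.16, 0.23, 0.40; O6 -0.36, -0.60, -0.43; C4 0.31, 0.27, 0.03. O6 is the ring oxygen that joins the imine carbon to the methylene group between the two oxygens, and it ends as the carbonyl oxygen of the formate group; of the three places it is at the transition state that O6 is most negative: by 0.24 e against the reactant end of the path, by 0.17 e against the product end.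

Again reactant end, transition state, product end of the path: the Wiberg orders (IAO basis, at B3LYP-D3(BJ)/def2-SVP) of the bonds that change: C4-H5 0.00, 0.15, 0.91; C5-H5 0.92, 0.69, 0.00; C4-O6 1.02, 0.15, 0.01; C5-O6 0.93, 1.44, 1.83. C4-O6 is the ring bond between the imine carbon and that oxygen, and C4-H5 is the new bond from the same carbon to the hydrogen of the methylene group; among the bonds that form or break the one furthest along at the transition state is C4-O6, which breaks, at 86% of its change in bond order; the one least far along is C4-H5, which forms, at 16%. The synchronicity at the transition state is 0.49: it is counted only over the bonds that form or break (C4-H5, C5-H5 and C4-O6), not over those that only change their order, and 1 would mean that all of them have gone through the same share of their change in bond order. The reacting atoms C4, O6, C5 and H5 form a ring of four atoms at the transition state. In the mode that belongs to the single imaginary frequency of 715i cm-1 at the transition state, C4-H5 has the largest share of the stretching of the three forming and breaking bonds: 86%. The Wiberg orders of an atom's own changing bonds, summed at the reactant end of the path, then at the transition state, then at the product end: O6 (C4-O6 and C5-O6): 1.95, 1.59, 1.84, with its lowest value at the transition state. Where a labelled atom with two or more changing bonds is more negative at the transition state than at either end of the path, the sum of these bonds' orders is lowest at the transition state, by 0.10 or more against both ends, in 95 of every 100 such atoms in the steps computed for this set as this one was, neither lowest nor highest by that much in 5, and highest in 0; O6 belongs to the 95 with the lowest sum at the transition state. For the opening of the dioxolane ring with transfer of H5 the calculation gives a barrier of 75.7 kcal/mol in electronic energy above the minimum at the reactant end of the path at ωB97M-V/def2-TZVP//B3LYP-D3(BJ)/def2-SVP in the gas phase.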